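For the step `[H]/[N:4]=[CH:5]\C.C[C:3](N)=[O:6]>>C[C@@:3]1(N)[O:6][C@H:5](C)[NH:4]1`, which bonds change, and how far is its barrier corrected? The ring of four reacting atoms at the saddle point, C3, N4, C5 and O6, holds every bond change. A carbon-nitrogen bond forms, a carbon-oxygen bond forms, a carbon-nitrogen double bond becomes a single bond and a carbon-oxygen double bond becomes a single bond: this pattern the step shares with the other members of its class, steps that start from two molecules, all from a public data set, all recomputed at one level. The class takes in which changing bonds share an atom and leaves out all else in a structure; in size the members go up to 9 non-hydrogen atoms.

The partners are ethanimine and acetamide. In ethanimine, N4 carries one hydrogen and a double bond to C5, and C5 carries a hydrogen and a methyl group. In acetamide, C3 carries a methyl group, an amino group and a double bond to O6. Between the molecules, the new bond C3-N4 forms and the new bond O6-C5 forms. Within the molecules, C3-O6 drops to a single bond and C5-N4 drops to a single bond. New in the product is a saturated ring in which O6 and N4 each bridge C3 and C5. C3 now bears its methyl and amino groups, O6 and N4; C5 bears its methyl group, a hydrogen, O6 and N4; N4 bears a hydrogen and both ring carbons. Both ring carbons are drawn as stereocentres.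

Measured from the separated molecules, the two barriers share one level, B3LYP-D3(BJ)/def2-SVP in the gas phase, which also gave geometries and harmonic frequencies; in this class two molecules meet at the saddle point. To the electronic barrier is added the change in zero-point energy, the energy that a molecule's vibrations keep even at absolute zero. For this step the calculation gives 42.5 kcal/mol in electronic energy and 44.2 kcal/mol with zero-point energy: its correction is +1.7 kcal/mol. Over 46 counted steps of the class: a median correction of +1.6 kcal/mol, +0.9 kcal/mol to +2.3 kcal/mol for four in five; this step's correction lies inside that range. A margin of 0.7 kcal/mol around the electronic barrier plus 1.6 kcal/mol took in at least four in five of these steps: keep it for a further step. Here: 44.1 kcal/mol by the sum, 44.2 kcal/mol by the calculation: 0.1 kcal/mol apart, inside the margin.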